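`C[C:9]#[N+:4][CH2-:1].C/[CH:6]=[CH:3]/CC#N>>C[C:9]1=[N:4][CH2:1][C@@H:3](CC#N)[C@@H:6]1C`

`C[C:9]#[N+:4][CH2-:1].C/[CH:6]=[CH:3]/OC(F)(F)F>>C[C:9]1=[N:4][CH2:1][C@H:3](OC(F)(F)F)[C@H:6]1C`

The two reactions drawn here belong to one class: read from left to right, each is a 1,3-dipolar cycloaddition of a nitrile ylide to an alkene.

The single change between the two structures is the group on C3: a cyanomethyl group in the cyanomethyl member, a trifluoromethoxy group in the trifluoromethoxy member. The cyanomethyl group is bound to C3 through a methylene carbon that carries the cyano group; the trifluoromethoxy group is bound to C3 through an oxygen atom, and that oxygen carries a carbon with three fluorines. The nitrile ylide is the same in both members: C9 carries a methyl group and a triple bond to the positively charged N4, and N4 is bound to C1, a methylene end with the negative charge. Each alkene has a double bond between C6 and C3, with a methyl group on C6 and the changed group trans to it on C3. In both members two bonds form, C9-C6 and C1-C3, and none breaks. C6-C3 drops to a single bond. The changed group sits directly on C3, an atom that gains a bond. Each product is a five-membered cyclic imine, its ring nitrogen double-bonded to a ring carbon. The ring runs through C9, N4, C1, C3 and C6 in that order, with methyl groups on C9 and C6.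

Every barrier below is computed at B3LYP-D3(BJ)/def2-SVP in the gas phase; both kinds of energy rest on the geometries computed at B3LYP-D3(BJ)/def2-SVP, and the harmonic frequencies are computed there too; either member's barrier starts from the separated molecules; gaps of 1.0 kcal/mol or less are left uncalled; zero-point-corrected means that the zero-point energy of the harmonic vibrations is added to the electronic energy. The cyanomethyl member's barrier stands at 2.7 kcal/mol and the trifluoromethoxy member's at 4.6 kcal/mol in electronic energy; between the two lies a gap of 1.9 kcal/mol, the cyanomethyl member being the lower. The cyanomethyl member comes to a barrier of 3.7 kcal/mol in the zero-point-corrected energy, the trifluoromethoxy member to one of 5.7 kcal/mol; between the two lies a gap of 2.0 kcal/mol, the cyanomethyl member being the lower. Going from electronic energy to the zero-point-corrected energy, the barrier of the cyanomethyl member moves by +1.0 kcal/mol, that of the trifluoromethoxy member by +1.1 kcal/mol; the trifluoromethoxy member's barrier less the cyanomethyl member's makes a gap of +1.9 kcal/mol before the change and of +2.0 kcal/mol after, a move of 0.1 kcal/mol. Across 128 counted pairs of 130 reactions in this class, a single barrier moves by a median of 1.3 kcal/mol, the gap of a pair by a median of 0.2 kcal/mol, signs left aside; eight of ten gaps stay within 0.4 kcal/mol; the order that is called in electronic energy, in 94 pairs, stands in the zero-point-corrected energy in 93, is turned round in none and is too close to call in 1; this pair is among those counted. When a further pair of the class is taken up, take the gap in electronic energy as the estimate of the gap in the zero-point-corrected energy, usually to within 0.4 kcal/mol; a single barrier is another matter: its median move, 1.3 kcal/mol, is at least twice the gap's, 0.2 kcal/mol; these numbers leave aside how near the harmonic treatment comes to the truth. Here the gap moves by 0.1 kcal/mol, which is within the allowance of 0.4 kcal/mol; the cyanomethyl member has the lower barrier in electronic energy and in the zero-point-corrected energy alike: the order holds.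

How often such an estimate holds was counted on some computed cases of the class; for further cases it may hold less often.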